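The question is how high the barrier of the step `COC(=O)[C@@:10]12[CH:1]=[CH:2][C@@H:8]([C:4](=O)[O:7]1)[CH:6]=[C:3]2C>>COC(=O)[c:10]1[cH:1][cH:2][cH:8][cH:6][c:3]1C.O=[C:4]=[O:7]` lies, how long its two breaking bonds are at the transition state, and where on the path that transition state stands.

What the forecaster could see were the drawn structures and the bonds that change, and it saw no number of the calculation. The reactant is bicyclic. Its six-membered carbon ring runs through C10, C1, C2, C8, C6 and C3, with one double bond between C1 and C2 and another between C3 and C6. C10 carries the ester group and C3 carries the methyl group. A lactone bridge spans the ring: C4 is bonded to C8, O7 is bonded to C10, and C4 and O7 are bonded to each other. As drawn, C8-C4 and C10-O7 break. The six ring carbons remain as the ring of `COC(=O)c1ccccc1C`, and the bridge leaves as `O=C=O`.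

The step drawn here, read from left to right, is a retro-Diels-Alder loss of carbon dioxide from the bicyclic adduct of a 2-pyrone and an alkyne.

From these structures alone the forecaster reasoned that a stable ring and a very stable small molecule would appear together. It concluded that the step should release a great deal of energy, and it judged that the transition state should therefore resemble the reactant. The forecaster expected both breaking bonds to be stretched only moderately. It judged that the barrier would mostly reflect the cost of loosening the first bond. The two bonds should not stretch evenly. The forecaster reasoned that the carbon-oxygen bond would be the weaker and the more polar of the two. It mistakenly expected the ester group on C10 to help that cleavage by delocalizing the electron deficiency developing at the bridgehead, though this ester is an electron acceptor and destabilizes such a deficiency. The forecaster wrongly assumed that the methyl group on C3 would help as well through conjugation with C10, though the methyl sits on the middle carbon of an allyl unit and is not conjugated with a charge at C10. The carbon-oxygen bond should then be the more stretched one, and the forecaster expected the carbon-carbon bond to stay partly bonded.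

Now the energy of the step. Unless something else is named, an energy here is an electronic energy with zero-point energy at ωB97M-V/def2-TZVP on geometries from B3LYP-D3(BJ)/def2-SVP in the gas phase, and a barrier is counted from the reactant at its lowest located minimum. For this step the calculation gives a 19.3 kcal/mol barrier in electronic energy with zero-point energy above the reactant at its lowest located minimum at ωB97M-V/def2-TZVP//B3LYP-D3(BJ)/def2-SVP in the gas phase. The blind forecast of 25.0 kcal/mol for the barrier in electronic energy with zero-point energy above the reactant at its lowest located minimum at ωB97M-V/def2-TZVP//B3LYP-D3(BJ)/def2-SVP in the gas phase was 5.7 kcal/mol too high.

Next comes the carbon-carbon bond between the bridgehead C8 and the carbonyl carbon C4. The optimised structures have C8-C4 measuring 1.55 Å at the reactant end of the path and C8-C4 measuring 1.71 Å at the transition state. The forecast of 1.88 Å for C8-C4 was 0.17 Å too long.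

The other breaking bond joins the bridgehead C10 to the oxygen of the bridge. Here the path runs from C10-O7 measuring 1.46 Å at the reactant end of the path to C10-O7 measuring 1.92 Å at the transition state. The forecast of 2.12 Å for C10-O7 was 0.20 Å too long.

The motion that carries the molecule across the saddle point is the next thing to look at. The saddle point has a single imaginary frequency of 556i cm-1. In that mode, C8-C4 makes up 41% of the stretching of the two breaking bonds in the imaginary mode, and C10-O7 makes up 59% of the stretching of the two breaking bonds in the imaginary mode. The path has a single stage.

How far have the bonds come by then? Bond orders are Wiberg bond orders in the IAO basis and charges are IAO charges, at B3LYP-D3(BJ)/def2-SVP. The bond order of C8-C4 at the transition state, 0.69, is larger than that of C10-O7, 0.46. Around the carbon ring the saddle point carries a bond order of 1.73 for C2-C1 at the transition state and a bond order of 1.70 for C6-C3. The ring bonds at the bridgehead C8 come with a bond order of 1.09 for C8-C2 and a bond order of 1.08 for C8-C6. Those at the bridgehead C10 come with a bond order of 1.15 for C1-C10 and a bond order of 1.11 for C10-C3. Within the departing bridge the same structure has a bond order of 1.36 for O7-C4.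

The two breaking bonds can also be read as shares of their whole change. C8-C4 stands at 24% of its change in bond order, and C10-O7 stands at 49% of its change in bond order. The two breaking bonds have made 36% of their change in bond order on average. As for the sequence, along the path C10-O7 changes before C8-C4.

Where does this put the transition state on the path? The blind forecast that the transition state would be early holds: this is an early transition state.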